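Student: Looking at `c1ccc([CH:8]=[N+:4]=[N-:2])cc1.COC(=O)[C:3]#[C:1]C(F)(F)F>>COC(=O)[C:3]1=[C:1](C(F)(F)F)[N:2]=[N:4][C@@H:8]1c1ccccc1`, which bonds have to be made and which broken, and between which labelled atoms?

Tutor: Two bonds have to be made, C8-C3 and N2-C1, and each joins an atom of one molecule to an atom of the other. As drawn, from left to right, this step is a 1,3-dipolar cycloaddition of a diazo compound to an alkyne.

Take the left side. The diazo compound contains a chain of three atoms: C8, N4 and N2. C8 carries one hydrogen and a phenyl ring and is double-bonded to N4. N4 has a formal positive charge and is double-bonded to the terminal N2, which has a formal negative charge. The other molecule is an alkyne, with its triple bond between C3 and C1. C3 bears a methyl ester group, and C1 bears a trifluoromethyl group.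

On the right side stands one neutral molecule with a ring of five atoms: C8, C3, C1, N2 and N4, in that order around the ring. The new bond C8-C3 links the carbon with the phenyl ring to the carbon with the ester group. The new bond N2-C1 links the terminal nitrogen to the carbon with the trifluoromethyl group.

As drawn, nothing is broken outright, and no atom leaves its partner. C8-N4 drops to a single bond. C3-C1 is drawn triple on the left and double on the right. The formal charges on N4 and N2 are gone from the drawing. C8 now has four single bonds, to its hydrogen, the phenyl ring, N4 and C3, and the product is drawn with a defined configuration at this carbon.

The two levels differ in how the energy is computed, not in the structures: the geometries are those of B3LYP-D3(BJ)/def2-SVP; electronic energies in the gas phase are used throughout; by reaction energy is meant the difference between the separate, relaxed molecules of the two sides. For this step the calculation gives a reaction energy of -55.6 kcal/mol at B3LYP-D3(BJ)/def2-SVP and of -59.6 kcal/mol at ωB97M-V/def2-TZVP; the shift is -4.0 kcal/mol. For this class (479 counted steps), the median shift is -2.4 kcal/mol, with eight of ten between -4.2 kcal/mol and -0.6 kcal/mol; among those counted, this step lies inside that span. On a further step of the class, take 2.4 kcal/mol off the value at B3LYP-D3(BJ)/def2-SVP, and the result estimates that step's reaction energy at ωB97M-V/def2-TZVP, with a margin of 1.8 kcal/mol, as far as that span reaches from the median; that margin is on the change of level alone. This step by the rule: -55.6 kcal/mol less 2.4 kcal/mol comes to -58.0 kcal/mol; the value computed at ωB97M-V/def2-TZVP is -59.6 kcal/mol, a gap of 1.6 kcal/mol, inside the margin.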